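`CC(C)[SiH2:3][C:7](C)=[O:5]`

Which bonds have to be made and broken among Si3, O5 and C7 in `CC(C)[SiH2:3][C:7](C)=[O:5]>>CC(C)[SiH2:3][O:5][C:7]C`?

The step drawn here, read from left to right, is a 1,2-shift of silicon from carbon to oxygen in an acylsilane.

Si3-O5 is the one new bond, and Si3-C7 is the one bond that breaks. C7-O5, drawn as a carbonyl double bond on the left, drops to a single bond on the right.

What is the molecule on the left? `C[C:7](=[O:5])[SiH2:3]C(C)C` is an acylsilane: an acetyl group is attached to a silicon that also bears an isopropyl group and two hydrogens. C7 is the carbonyl carbon of that acetyl group, and O5 is its carbonyl oxygen, a terminal atom with C7 as its one neighbour.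

What is the molecule on the right? `C[C:7][O:5][SiH2:3]C(C)C` is a neutral carbene. O5 is now a bridging oxygen between Si3 and C7. C7 has only two bonds as drawn and carries no hydrogen, which makes it the carbene centre, with no formal charge.

Throughout this class one molecule becomes another; the two reaction energies told here are taken between the reactant and the product, each at its lowest located minimum, as the product side's energy less the reactant side's; a single level serves throughout, B3LYP-D3(BJ)/def2-SVP in the gas phase, for geometries and harmonic frequencies too; free energies are for ideal gases at 298.15 K, each species at 1 atm. A correction of -1.0 kcal/mol leads from this step's reaction energy of 33.2 kcal/mol in electronic energy to 32.2 kcal/mol in free energy. The number of molecules stays the same, so translation and nearly all rotation carry over: the entropy term alone comes to -0.4 kcal/mol; beside the entropy term stands -0.6 kcal/mol of zero-point energy and thermal enthalpy.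

Over 14,077 computed steps of every class in which one molecule becomes another (up to 26 non-hydrogen atoms), 0.0 kcal/mol is the median correction, and from -1.7 kcal/mol to +2.8 kcal/mol lie four in five; for any such step of a class not counted here the electronic reaction energy stands as the estimate; margin 2.8 kcal/mol. Counting this class alone, 105 steps give a median correction of -0.8 kcal/mol, four in five between -1.5 kcal/mol and -0.1 kcal/mol; the step told here stands inside that range. The finer rule puts the reaction energy in free energy of a further step of the class at its electronic reaction energy less 0.8 kcal/mol, margin 0.7 kcal/mol, as far as that range reaches from the median; the two margins come from how far the corrections scatter; the error of the level itself is in neither.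

Here the rule by the count of molecules leaves 33.2 kcal/mol as it stands, and the calculation gives 32.2 kcal/mol: a gap of 1.0 kcal/mol, inside that rule's margin of 2.8 kcal/mol. The class's rule on this step: 33.2 kcal/mol less 0.8 kcal/mol gives 32.4 kcal/mol, 0.2 kcal/mol from the computed 32.2 kcal/mol, inside the class's margin of 0.7 kcal/mol; on this step the class's rule is the closer of the two.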